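What could the forecaster see, and what stayed hidden from it? It had the structures, the bonds that change, the level and the medium; it had no energy, no length and no charge from the calculation. The reaction as drawn is `C=C/C(C)=[C:2](\[NH2+:9]c1ccc(C#N)cc1)[O-:5].[OH2:7]>>C=C/C(C)=[C:2](\[NH:9]c1ccc(C#N)cc1)[OH:5].[OH2:7]`. As drawn, from left to right, this step is a proton transfer step of an addition of a nitrogen nucleophile to a heterocumulene (the proton moves in the zwitterion over one relay molecule). Partner A is `C=C/C(C)=[C:2](/[O-:5])[NH2+:9]c1ccc(C#N)cc1`, which bears C2, O5, H9 and N9, and partner B is `[OH2:7]`, which bears O7 and H7.

What can be read off the drawing? N9 carries H9 and a positive charge, and O5 on C2 carries the negative charge. H9-N9 and O7-H7 break, while H9-O7 and O5-H7 form. So H9 has to pass from N9 to O7 of the water molecule, and H7 has to pass from O7 to O5.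

What would somebody with only this drawing make of it? The forecaster reasoned that the separated charges of partner A would collapse in the product and that the step should run downhill. It reasoned that a downhill step through a cyclic relay should cost no more than moving the acidic proton partway. The forecaster thought the cyano group in the para position would let the positive nitrogen give up its proton easily. The forecaster concluded that the transition state should be early because the nitrogen proton would be the more acidic one and the driving force favourable. It pictured H9 partway between N9 and O7, and it pictured H7 still mostly on the water molecule.

Energies have to be fixed before anything can be tested. Unless something else is named, an energy here is an enthalpy at ωB97M-V/def2-TZVP on geometries from B3LYP-D3(BJ)/ma-def2-SVP (with p functions on hydrogen) in a conductor-like polarizable continuum model of water, and a barrier is counted from the complex of the two partners; the geometries were optimised in that medium too. How much energy lies between the two ends of the path? The calculation arrives at a reaction energy in enthalpy between the minima at the two ends of the path at ωB97M-V/def2-TZVP//B3LYP-D3(BJ)/ma-def2-SVP (with p functions on hydrogen) in a conductor-like polarizable continuum model of water that comes to -15.9 kcal/mol. How high is the pass between them? Its height comes out as a 2.8 kcal/mol barrier in enthalpy above the complex of the two partners at ωB97M-V/def2-TZVP//B3LYP-D3(BJ)/ma-def2-SVP (with p functions on hydrogen) in a conductor-like polarizable continuum model of water. The blind forecast of 4.0 kcal/mol for the barrier in enthalpy above the complex of the two partners at ωB97M-V/def2-TZVP//B3LYP-D3(BJ)/ma-def2-SVP (with p functions on hydrogen) in a conductor-like polarizable continuum model of water lies 1.2 kcal/mol over the calculated value and counts as a hit.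

What do the two partners spend to reach the saddle point? The electronic distortion energy of partner B at B3LYP-D3(BJ)/ma-def2-SVP (with p functions on hydrogen) in a conductor-like polarizable continuum model of water, 9.7 kcal/mol, is smaller than that of partner A, 22.0 kcal/mol. Against that stands an electronic interaction energy of -33.3 kcal/mol between the two distorted partners at the transition state at B3LYP-D3(BJ)/ma-def2-SVP (with p functions on hydrogen) in a conductor-like polarizable continuum model of water.

Now the geometry, one proton at a time. Where does H9 stand? Its old bond is framed by H9-N9 at 1.05 Å at the reactant end of the path and H9-N9 at 1.29 Å at the transition state. Its contact with the water oxygen is framed by H9-O7 at 0.97 Å at the product end of the path and H9-O7 at 1.22 Å at the transition state. The forecast of 1.30 Å for H9-O7 is 0.08 Å longer than the calculated value and counts as a hit.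

And the other proton? Its bond to the water oxygen is framed by O7-H7 at 0.99 Å at the reactant end of the path and O7-H7 at 1.11 Å at the transition state. The forecast of 1.08 Å for O7-H7 is 0.03 Å shorter than the calculated value and counts as a hit. On the receiving oxygen, the optimised structures have O5-H7 at 1.34 Å and O5-H7 at 0.99 Å at the product end of the path.

Lengths are one measure, and electrons give another. Charges are IAO charges and bond orders are Wiberg bond orders in the IAO basis, at B3LYP-D3(BJ)/ma-def2-SVP (with p functions on hydrogen). Which pair of frontier orbitals faces the narrower gap? The gap from the HOMO of partner A to the LUMO of partner B at B3LYP-D3(BJ)/ma-def2-SVP (with p functions on hydrogen), 6.3 eV, is smaller than the gap from the HOMO of partner B to the LUMO of partner A at B3LYP-D3(BJ)/ma-def2-SVP (with p functions on hydrogen), 6.7 eV. How much charge passes between the partners? Partner A has taken up 0.08 e of charge at the transition state, and partner B has given up 0.08 e of charge at the transition state.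

What remains to be known is how far each of the four bonds has come. For the proton leaving nitrogen, H9-N9 has made 42% of its change in bond order at the transition state, and H9-O7 has made 44% of its change in bond order. For the proton leaving the water molecule, O7-H7 has made 34% of its change in bond order, and O5-H7 has made 35% of its change in bond order. The four forming and breaking bonds have made 39% of their change in bond order on average. The blind forecast that the transition state would be early holds: the transition state is early.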